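On the ring of `C[c:1]1[n:10][cH:8][cH:5][n:11][n:3]1`, C1 carries a methyl group and stands between two nitrogens, N3 and N10. C5 carries a hydrogen, and its ring neighbours are N11 and C8. In `[CH2:9]=[C:2](C)C(C)=O`, C2 carries a methyl group and an acetyl group, while C9 is a bare methylene end. The drawn product `CC(=O)[C@:2]1(C)[CH2:9][C@:1]2(C)[N:10]=[CH:8][C@H:5]1[N:11]=[N:3]2` joins C1 to C9 and C5 to C2. These are the two bonds that form. In the product, N3-N11 and N10-C8 are drawn as double bonds, C2-C9 has dropped to a single bond, and the ring has become a bridged adduct with the two nitrogens N3 and N11 as its azo bridge.

What would one expect of the new bonds from these structures alone? The forecaster pictured the ring as an electron-poor diene across C1 and C5. It reasoned that C1 would be the more electrophilic end because it stands between two nitrogens. It expected the bare methylene end C9 to make short contact with C1 first. The C5-C2 bond should lag, the forecaster argued, because it would join two substituted centres, a mistaken premise, since C2 is substituted but C5 is a plain ring CH.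

What shape should the path have, then? The forecaster expected no intermediate, with both bonds forming in a single stage. It judged that the transition state would be early, since C5-C2 should still be long there and the ring should still be largely intact.

And what should the climb cost? The forecaster reasoned that the ring would give up its stabilisation and that a quaternary carbon would have to be built at C2. Both costs should add to the barrier despite what the forecaster mistook for a matched polarity of the partners, which are in fact both electron-poor.

How are the numbers along the path to be read? Barriers are counted from the complex of the two partners; unless something else is named they are given in electronic energy, in the gas phase, at B3LYP-D3(BJ)/def2-SVP. In the same way, by bond order is meant the Wiberg bond order in the IAO basis, by charge the IAO charge.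

Where do the reacting carbons stand near the reactant end of the path? The two pairs to watch are C1 with C9 and C5 with C2. 4% into the stretch of the path in which the bonds change, the electronic energy at B3LYP-D3(BJ)/def2-SVP in the gas phase stands at 11.2 kcal/mol above the complex of the two partners; C1-C9 is 2.54 Å long (bond order 0.07), C5-C2 is 2.71 Å long (0.04).

Where does the top of the climb lie? The transition state comes at 53% of the stretch of the path in which the bonds change. The blind forecast that the transition state would be early does not hold: judged by how far the bond changes have come, the transition state is central.

How high is that top? The calculation arrives at a barrier in electronic energy above the complex of the two partners at B3LYP-D3(BJ)/def2-SVP in the gas phase that comes to 25.4 kcal/mol. Beside it stands a barrier in electronic energy above the complex of the two partners at ωB97M-V/def2-TZVP//B3LYP-D3(BJ)/def2-SVP in the gas phase that comes to 26.3 kcal/mol. The blind forecast of 27.0 kcal/mol for the barrier in electronic energy above the complex of the two partners at B3LYP-D3(BJ)/def2-SVP in the gas phase came out 1.6 kcal/mol too high, which counts as a hit.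

What do the same two pairs of carbons look like on the far side of the top? 74% into the stretch of the path in which the bonds change, the electronic energy at B3LYP-D3(BJ)/def2-SVP in the gas phase stands at 19.1 kcal/mol above the complex of the two partners; C1-C9 is 1.78 Å long (bond order 0.75), C5-C2 is 2.04 Å long (0.58).

Do the two bonds change together or one after the other? Each bond can be placed on the path by the point at which its change is halfway done. C1-C9 is half changed at 54% of the stretch of the path in which the bonds change. For the other new bond, C5-C2 is half changed at 63% of that stretch. On the sequence of the two, the blind forecast that C1-C9 would change before C5-C2 along the path has the numbers leaning in its favour: they put C1-C9 ahead, though not by enough on every measure for a firm call.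

One question remains: does anything interrupt the path between the two ends? As to its shape, the forecast that the path would run in one stage holds: along the path the bonds change in one stage.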